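`C[C:7](C)=[C:1]=O.Cl[C:6]#[CH:5]`

On the ketene side, two methyl groups sit on C7, and C7 is joined by a double bond to C1. C1 carries a doubly bonded oxygen and has no hydrogen or carbon group of its own. On the alkyne side, a chlorine sits on C6 and a hydrogen on C5, and these two carbons share a triple bond. The reaction as drawn is `C[C:7](C)=[C:1]=O.Cl[C:6]#[CH:5]>>C[C:7]1(C)[C:1](=O)[C:6](Cl)=[CH:5]1`. The step drawn here, read from left to right, is a [2+2] cycloaddition of a ketene with an alkyne to a cyclobutenone.

Dimethylketene is the one partner and chloroacetylene the other. Neither molecule has a ring, and each brings exactly two reacting carbons. The alkyne has two different ends, one with the chlorine and one with the hydrogen, so the drawing has to say which end meets which ketene carbon. It pairs C7, the carbon with the two methyl groups, with C5, the carbon with the hydrogen. It pairs C1, the carbon with the oxygen, with C6, the carbon with the chlorine.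

Two bonds form, C7-C5 and C1-C6, in the same step. C7-C1, a double bond in the ketene, drops to a single bond. C6-C5, a triple bond in the alkyne, drops to a double bond. The carbon-oxygen double bond is drawn the same on both sides. Nothing leaves, and the two methyl groups, the chlorine and the hydrogen all stay on the carbons that carried them.

What is new in the product is a four-membered ring of C7, C1, C6 and C5. The ring has a ketone at C1 and a double bond between the chlorine-bearing C6 and the hydrogen-bearing C5, and C7 now has four carbon neighbours.

Counted from the separated molecules; in this class two molecules meet at the saddle point; all at B3LYP-D3(BJ)/def2-SVP, geometries and harmonic frequencies too, as ideal gases at 298.15 K and 1 atm each. Added here are the changes in zero-point energy and thermal enthalpy and the entropy term, which is minus the temperature times the change in entropy. 24.1 kcal/mol in electronic energy, 33.9 kcal/mol in free energy: a correction of +9.8 kcal/mol. The entropy term alone comes to +10.5 kcal/mol: at the saddle point two molecules move as one unit, and free motion has turned into vibration. Over 70 counted reactions of the class: a median of +11.9 kcal/mol, +10.2 kcal/mol to +13.6 kcal/mol for four in five; here it lies under that range. A margin of 1.7 kcal/mol around the electronic barrier plus 11.9 kcal/mol took in at least four in five of these reactions: keep it for a further reaction. 24.1 kcal/mol plus 11.9 kcal/mol makes 36.0 kcal/mol; computed: 33.9 kcal/mol; the gap, 2.1 kcal/mol, lies outside the margin.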